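As drawn in `COc1ccccc1[C:8]#[N+:9][O-:1].C1[CH:5]=[CH:3]1>>COc1ccccc1[C:8]1=[N:9][O:1][C@@H:3]2C[C@H:5]12`, an aryl ring sits on C8, the carbon of the nitrile oxide, with a methoxy group on the ring carbon next to its point of attachment, while C5 and C3, the two alkene carbons, each bear one hydrogen and share a methylene carbon. As drawn, from left to right, this step is a 1,3-dipolar cycloaddition of a nitrile oxide to an alkene. The nitrile oxide `COc1ccccc1[C:8]#[N+:9][O-:1]` has the chain C8, N9, O1, with a triple bond C8-N9, a formal positive charge on N9 and a formal negative charge on O1. Its partner `[CH:3]1=[CH:5]C1` is cyclopropene, a three-membered ring whose double bond is C5-C3, and its two alkene carbons are alike as drawn. The right side holds one molecule, `COc1ccccc1[C:8]1=[N:9][O:1][C@@H:3]2C[C@H:5]12`, a bicycle in which a five-membered ring of C8, N9, O1, C3 and C5 shares the C5-C3 bond with a three-membered ring. Two bonds are new: C8-C5 forms between the aryl-bearing carbon and one alkene carbon, and O1-C3 forms between the oxygen and the other. Neither bonded pair of the left side comes apart. C5-C3 drops to a single bond, and C8-N9, triple on the left, is a double bond on the right. The formal charges on N9 and O1 are gone from the product. C3 and C5 are drawn as stereocentres there. All energies are electronic energies in the gas phase; by reaction energy is meant the difference between the separate, relaxed molecules of the two sides; one set of geometries, optimised at B3LYP-D3(BJ)/def2-SVP, serves both levels. At B3LYP/def2-SVP this step's reaction energy is -61.3 kcal/mol; at B3LYP-D3(BJ)/def2-SVP it is -67.6 kcal/mol; the shift is -6.3 kcal/mol. Over 1,539 counted steps of this class, the shift has its median at -7.3 kcal/mol; -8.8 kcal/mol to -5.9 kcal/mol holds eight of ten; this step is among those counted and lies inside that span. With a further step of this class in hand, the class's rule gives its reaction energy at B3LYP-D3(BJ)/def2-SVP as the one at B3LYP/def2-SVP less 7.3 kcal/mol, usually to within 1.5 kcal/mol, that span's farthest reach from its median; it is the shift's spread that the margin measures: how near either level comes to the true value is another matter. Worked on this step, -61.3 kcal/mol less 7.3 kcal/mol makes -68.6 kcal/mol, where B3LYP-D3(BJ)/def2-SVP gives -67.6 kcal/mol, 1.0 kcal/mol away, inside the margin.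

How often such an estimate holds was counted on some computed cases of the class; for further cases it may hold less often.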